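The ring to draw is the one in which the bonds change, and it comes straight out of the reaction as drawn: `CS(=O)(=O)[C:5]([CH:1]=[CH2:2])=[CH2:3].C[C:7](C(=O)C(F)(F)F)=[CH2:8]>>CS(=O)(=O)[C:5]1=[CH:1][CH2:2][C@:7](C)(C(=O)C(F)(F)F)[CH2:8][CH2:3]1`. As drawn, from left to right, this step is a Diels-Alder reaction. On the left, C5 carries the methylsulfonyl group and is joined to C1 and, by a double bond, to the methylene end C3; C1 is double-bonded to the methylene end C2. The partner has a double bond C7-C8, with a methyl group and the trifluoroacetyl group on C7. Two bonds form, C2-C7 and C3-C8. C1-C5 rises to a double bond, while C2-C1, C5-C3 and C7-C8 each drop to a single bond. At the saddle point the reacting atoms form a ring of six atoms, and this saddle point has the exo shape.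

The saddle point and the minima on both sides were optimised at B3LYP-D3(BJ)/def2-SVP, in the gas phase; every other level is a single point on those structures. When I read a barrier, I want its level written beside it. So I ask two plain things of this step. How high is the barrier? And how far does the number differ from one level to the next?

Energies are given in electronic energy at B3LYP-D3(BJ)/def2-SVP in the gas phase and a barrier is counted from the separated molecules, unless something else is named. The calculation starts from a 4.3 kcal/mol barrier in electronic energy above the separated molecules at B3LYP-D3(BJ)/def2-SVP in the gas phase. The first single point brings a 15.1 kcal/mol barrier in electronic energy above the separated molecules at B3LYP/def2-SVP//B3LYP-D3(BJ)/def2-SVP in the gas phase. The next one brings a 12.9 kcal/mol barrier in electronic energy above the separated molecules at M06-2X/def2-TZVP//B3LYP-D3(BJ)/def2-SVP in the gas phase. The last of the three brings an 11.7 kcal/mol barrier in electronic energy above the separated molecules at ωB97X-D/6-311+G(d,p)//B3LYP-D3(BJ)/def2-SVP in the gas phase.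

Now the two ends of the path, taken in the same order. Set against each other, the starting molecules and the product have a reaction energy of -45.7 kcal/mol in electronic energy between the separate, relaxed molecules of the two sides at B3LYP-D3(BJ)/def2-SVP in the gas phase. Next stands a reaction energy of -36.7 kcal/mol in electronic energy between the separate, relaxed molecules of the two sides at B3LYP/def2-SVP//B3LYP-D3(BJ)/def2-SVP in the gas phase. Then comes a reaction energy of -44.5 kcal/mol in electronic energy between the separate, relaxed molecules of the two sides at M06-2X/def2-TZVP//B3LYP-D3(BJ)/def2-SVP in the gas phase. The series closes with a reaction energy of -49.0 kcal/mol in electronic energy between the separate, relaxed molecules of the two sides at ωB97X-D/6-311+G(d,p)//B3LYP-D3(BJ)/def2-SVP in the gas phase.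

What does the dispersion term do to the barrier of this step? At B3LYP-D3(BJ)/def2-SVP, in electronic energy, the D3(BJ) dispersion term lowers the barrier, counted from the separated molecules, by 10.8 kcal/mol. And what separates the two remaining levels from the level of the geometry? In electronic energy in the gas phase, the change from B3LYP-D3(BJ)/def2-SVP to M06-2X/def2-TZVP//B3LYP-D3(BJ)/def2-SVP raises the barrier, counted from the separated molecules, by 8.6 kcal/mol. In electronic energy in the gas phase, the change from B3LYP-D3(BJ)/def2-SVP to ωB97X-D/6-311+G(d,p)//B3LYP-D3(BJ)/def2-SVP raises the barrier, counted from the separated molecules, by 7.4 kcal/mol.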